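Start with the reaction as drawn: `C[C:7]#[N+:5][CH2-:8].C[C:1](C)=[CH:4]CC#N>>C[C:7]1=[N:5][CH2:8][C:1](C)(C)[C@H:4]1CC#N`. In the alkene `C[C:1](C)=[CH:4]CC#N`, C1 carries two methyl groups, while C4 carries one hydrogen and a methylene group that leads to the cyano group. In `[CH2-:8][N+:5]#[C:7]C`, the chain runs from the methylene end C8 through N5, which bears the positive charge, to C7, and C7 carries a methyl group. In the hydrogen member, `[CH:7]#[N+:5][CH2-:8]`, C7 carries a hydrogen in its place.

The bonds that form are C7-C4 and C8-C1, so the group that varies stands on an atom that gains a bond. The product of the methyl member is `CC1=NCC(C)(C)[C@H]1CC#N`, and that of the hydrogen member is `CC1(C)CN=C[C@H]1CC#N`. Each holds a five-membered ring.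

What should the group on C7 do to the barrier? The forecaster reasoned that a methyl group there would stabilise the starting molecule. It expected more energy to be needed for bending that molecule toward the transition state. It expected a repulsion as well between that methyl group and the chain on C4. The forecaster expected the hydrogen member to have the lower barrier, and it guessed a size for the gap.

Unless the sentence names something else, read every energy as electronic energy at ωB97M-V/def2-TZVP on geometries from B3LYP-D3(BJ)/def2-SVP in the gas phase and every barrier as measured from the separated molecules. Now the order of the two members: the blind forecast that the hydrogen member would have the lower barrier does not hold: the barrier in electronic energy above the separated molecules at ωB97M-V/def2-TZVP//B3LYP-D3(BJ)/def2-SVP in the gas phase for the hydrogen member, 9.1 kcal/mol, is higher than that for the methyl member, 7.1 kcal/mol. The blind forecast of 1.5 kcal/mol for the gap by which the hydrogen member would lie below the other, both barriers taken in electronic energy above the separated molecules at ωB97M-V/def2-TZVP//B3LYP-D3(BJ)/def2-SVP in the gas phase, came out 3.5 kcal/mol too large. In the calculation, the barrier in electronic energy above the separated molecules at ωB97M-V/def2-TZVP//B3LYP-D3(BJ)/def2-SVP in the gas phase of the methyl member lies 2.0 kcal/mol below that of the hydrogen member.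

What does each transition state look like at the reacting atoms? Bond orders are Wiberg bond orders in the IAO basis and charges are IAO charges, at B3LYP-D3(BJ)/def2-SVP. The varied group stands on C7, one end of the new bond C7-C4. On that carbon, the charge on C7 at the transition state of the hydrogen member, -0.12 e, is more negative than that at the transition state of the methyl member, 0.06 e. At the methylene end of the same molecule, the charge on C8 at the transition state of the hydrogen member, -0.22 e, is more positive than that at the transition state of the methyl member, -0.25 e.

How far has each new bond come, C7-C4 beside C8-C1? At the transition state of the hydrogen member, C8-C1 and C7-C4 are about equally far along. At the transition state of the methyl member, C8-C1 and C7-C4 are about equally far along. As for the place on the path, the transition state is early in both members. Then the carbons of the alkene and the evenness of the two bonds: the two members are about the same in the mean share of their change in bond order that the two forming bonds have made, the charge on C4, the charge on C1 and the synchronicity, all at the transition state.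

Where does the step end, once the ring stands closed? The reaction energy in electronic energy between the separate, relaxed molecules of the two sides at ωB97M-V/def2-TZVP//B3LYP-D3(BJ)/def2-SVP in the gas phase for the hydrogen member, -74.3 kcal/mol, is higher than that for the methyl member, -77.3 kcal/mol.

How far does the gap between the barriers hang on the method? The barrier in electronic energy above the separated molecules at B3LYP-D3(BJ)/def2-SVP in the gas phase for the hydrogen member, 6.1 kcal/mol, is higher than that for the methyl member, 3.8 kcal/mol.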